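In `[N-:3]=[N+:4]=[O:1].C[Si](C)(C)CC[C:5]#[CH:8]>>C[Si](C)(C)CC[c:5]1[o:1][n:4][n:3][cH:8]1`, the bonds to be made are O1-C5 and N3-C8. The step drawn here, read from left to right, is a 1,3-dipolar cycloaddition of nitrous oxide to an alkyne.

What does each molecule bring to these bonds? Nitrous oxide, `[N-:3]=[N+:4]=[O:1]`, is a chain of three atoms with N4 in the middle, N3 at one end and O1 at the other. As drawn, N3 carries a formal negative charge, N4 carries a formal positive charge, and O1 is neutral. The alkyne, `[CH:8]#[C:5]CC[Si](C)(C)C`, is terminal: C8 bears a hydrogen, and C5 bears a chain of two methylene groups that ends at a trimethylsilyl group.

What becomes of the bonds already present? O1-N4, double as drawn in the reactant, drops to a single bond. C5-C8, a triple bond in the alkyne, becomes a bond of the new ring.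

What does the product look like? The product, `C[Si](C)(C)CC[c:5]1[cH:8][n:3][n:4][o:1]1`, is a neutral ring of five atoms, running O1, N4, N3, C8, C5 and back to O1, and it carries no formal charges.

Barriers are heights above the separated molecules; all barriers rest on electronic energies from B3LYP-D3(BJ)/def2-SVP; every structure stays as optimised in the gas phase; a solvent model changes the energy alone. This step has a barrier of 22.0 kcal/mol in the gas phase and one of 23.7 kcal/mol in a conductor-like polarizable continuum model of acetonitrile: the change of medium shifts the barrier by +1.7 kcal/mol. Across the 99 steps counted in this class, eight of ten shifts lie from +1.3 kcal/mol to +2.3 kcal/mol, around a median of +1.7 kcal/mol; this step belongs to those counted and lies within that span. Turning to a further step of this class, the class's rule gives that step's barrier in the conductor-like model of acetonitrile as the one in the gas phase plus 1.7 kcal/mol; the margin that goes with the estimate is 0.6 kcal/mol, the span's greatest distance from the median; the margin speaks of the shift alone and leaves open whether the continuum model is right. For the step at hand, 22.0 kcal/mol plus 1.7 kcal/mol gives 23.7 kcal/mol, the very value computed in the conductor-like model of acetonitrile, to the tenth; with nothing added the gap would be 1.7 kcal/mol.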